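`C[Se@:8](=[O:6])[C@@:5](C)(Cc1c(F)c(F)c(F)c(F)c1F)[CH3:3]`

Selenium Se8 bears a methyl group and a doubly bonded oxygen, O6, and its third bond runs to C5. Carbon C5 carries two methyl groups, one of them C3, which holds H3, and a methylene group that links it to a pentafluorophenyl ring, a six-membered carbon ring with fluorine on each of the five ring carbons beyond the point of attachment. The reaction as drawn is `C[Se@:8](=[O:6])[C@@:5](C)(Cc1c(F)c(F)c(F)c(F)c1F)[CH3:3]>>C[Se:8][OH:6].C[C:5](Cc1c(F)c(F)c(F)c(F)c1F)=[CH2:3]`. The step drawn here, read from left to right, is a selenoxide syn elimination. The reactant `C[Se@](=O)C(C)(C)Cc1c(F)c(F)c(F)c(F)c1F` is a single neutral molecule, and the step gives two neutral molecules. Hydrogen H3 passes from C3 to O6: the H3-C3 bond breaks and the H3-O6 bond forms. In the same step the C5-Se8 bond breaks, and the selenium fragment parts from the carbon skeleton. The C3-C5 bond rises to a double bond. The selenium product `C[Se:8][OH:6]` has Se8 singly bonded to O6, which carries the former H3 as a hydroxyl group. The organic product `[CH2:3]=[C:5](C)Cc1c(F)c(F)c(F)c(F)c1F` is an alkene with a methylene end at C3; its other alkene carbon, C5, bears a methyl group and the methylene group with the pentafluorophenyl ring. Barriers are heights above the reactant at its lowest located minimum; the barriers told here are electronic energies, all at B3LYP-D3(BJ)/def2-SVP; the structures are the gas-phase ones throughout, and a solvent model is laid on them in single-point calculations. This step's barrier stands at 18.4 kcal/mol in the gas phase and at 20.3 kcal/mol in a conductor-like polarizable continuum model of acetonitrile; the shift with the change of medium is +1.9 kcal/mol. Among the steps counted for the class, 134 in all, the shifts centre on a median of +2.1 kcal/mol, with eight of ten inside +0.8 kcal/mol to +3.0 kcal/mol; this step belongs to those counted and lies within that span. With a further step of the class in view, its barrier in the gas phase plus 2.1 kcal/mol stands for the one in the conductor-like model of acetonitrile, in most cases within 1.3 kcal/mol (so far does the span reach from its median); what the margin covers is the shift's spread among the counted steps, not a model's error; at 1.3 kcal/mol the margin is over half of the median's 2.1 kcal/mol: the rule says which way the barrier shifts rather than how far. Worked through for this step, 18.4 kcal/mol plus 2.1 kcal/mol equals 20.5 kcal/mol; the calculation in the conductor-like model of acetonitrile gives 20.3 kcal/mol; the gap, 0.2 kcal/mol, lies inside the margin; without the 2.1 kcal/mol of the rule the gap is 1.9 kcal/mol.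

How often such an estimate holds was counted on some computed cases of the class; for further cases it may hold less often.

On the same geometries the more reliable ωB97M-V/def2-TZVP gives this step a gas-phase barrier of 25.6 kcal/mol.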